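The question is how far the barrier for the ring closure of `CC#[N+][S-]` with `C=COC` to `CO[C@@H]1CC(C)=NS1` differs from one level of theory to another.

In `C[C:7]#[N+:8][S-:5]` a methyl group sits on C7, and C7 is triple-bonded to N8. N8 carries the positive formal charge and is bonded to S5, which carries the negative one. In `CO[CH:3]=[CH2:6]` a methoxy group sits on C3, and C3 is double-bonded to C6, a methylene end. Two bonds form, C7-C6 and S5-C3. C6-C3 drops to a single bond, and C7-N8, triple in the reactant, is a double bond in the product. The product `CO[C@H:3]1[S:5][N:8]=[C:7](C)[CH2:6]1` is a ring of five atoms, C3, S5, N8, C7 and C6, with the methoxy group on C3 and the methyl group on C7.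

The saddle point and the minima on both sides were optimised at B3LYP-D3(BJ)/def2-SVP in gas phase; each other level here is a single point on those geometries. What does each of these levels do to the barrier, how high is the barrier at each, and what reaction energy goes with each? The level is B3LYP-D3(BJ)/def2-SVP in the gas phase and the energies are given in electronic energy, unless something else is named; a barrier is counted from the separated molecules.

Take a change of basis set alone: set against B3LYP-D3(BJ)/def2-SVP, B3LYP-D3(BJ)/def2-TZVP//B3LYP-D3(BJ)/def2-SVP raises the barrier, counted from the separated molecules, by 2.3 kcal/mol, both in electronic energy in the gas phase. Now take a change of functional alone: set against B3LYP-D3(BJ)/def2-SVP, PBE0-D3(BJ)/def2-SVP//B3LYP-D3(BJ)/def2-SVP moves the barrier, counted from the separated molecules, by 0.4 kcal/mol, which counts as about the same, both in electronic energy in the gas phase. The two remaining levels change both functional and basis set. For one of them, set against B3LYP-D3(BJ)/def2-SVP, M06-2X/6-31G(d)//B3LYP-D3(BJ)/def2-SVP raises the barrier, counted from the separated molecules, by 4.4 kcal/mol, both in electronic energy in the gas phase. For the other, set against B3LYP-D3(BJ)/def2-SVP, M06-2X/6-311+G(d,p)//B3LYP-D3(BJ)/def2-SVP raises the barrier, counted from the separated molecules, by 5.2 kcal/mol, both in electronic energy in the gas phase.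

Now the barriers themselves, in the same sequence. The step from the two reactants to the ring starts from a barrier of 3.8 kcal/mol in electronic energy above the separated molecules at B3LYP-D3(BJ)/def2-SVP in the gas phase. With the basis set changed, the step carries a barrier of 6.1 kcal/mol in electronic energy above the separated molecules at B3LYP-D3(BJ)/def2-TZVP//B3LYP-D3(BJ)/def2-SVP in the gas phase. With the functional changed, it carries a barrier of 3.4 kcal/mol in electronic energy above the separated molecules at PBE0-D3(BJ)/def2-SVP//B3LYP-D3(BJ)/def2-SVP in the gas phase. The pair of remaining levels opens with a barrier of 8.2 kcal/mol in electronic energy above the separated molecules at M06-2X/6-31G(d)//B3LYP-D3(BJ)/def2-SVP in the gas phase. The pair closes with a barrier of 9.0 kcal/mol in electronic energy above the separated molecules at M06-2X/6-311+G(d,p)//B3LYP-D3(BJ)/def2-SVP in the gas phase.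

Now the ring as product. Its formation starts from a reaction energy of -41.9 kcal/mol in electronic energy between the separate, relaxed molecules of the two sides at B3LYP-D3(BJ)/def2-SVP in the gas phase. With the basis set changed, the step has a reaction energy of -39.6 kcal/mol in electronic energy between the separate, relaxed molecules of the two sides at B3LYP-D3(BJ)/def2-TZVP//B3LYP-D3(BJ)/def2-SVP in the gas phase. With the functional changed, it has a reaction energy of -50.6 kcal/mol in electronic energy between the separate, relaxed molecules of the two sides at PBE0-D3(BJ)/def2-SVP//B3LYP-D3(BJ)/def2-SVP in the gas phase. The pair of remaining levels opens with a reaction energy of -46.7 kcal/mol in electronic energy between the separate, relaxed molecules of the two sides at M06-2X/6-31G(d)//B3LYP-D3(BJ)/def2-SVP in the gas phase. The pair closes with a reaction energy of -44.8 kcal/mol in electronic energy between the separate, relaxed molecules of the two sides at M06-2X/6-311+G(d,p)//B3LYP-D3(BJ)/def2-SVP in the gas phase.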